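`O=[N+]([O-])c1cccc([C:4]([CH:3]=[C:2]=[O:1])=[O:8])c1.C1C[C:5](=[O:7])C1>>O=[N+]([O-])c1cccc([C:4]2=[CH:3][C:2](=[O:1])[O:7][C:5]3(CCC3)[O:8]2)c1`

`CC(C)C[C:4](=[O:8])[CH:3]=[C:2]=[O:1].C1C[C:5](=[O:7])C1>>CC(C)C[C:4]1=[CH:3][C:2](=[O:1])[O:7][C:5]2(CCC2)[O:8]1`

The pair shown is made of two reactions of a single class: from left to right as drawn, a [4+2] cycloaddition of an alpha-oxoketene with a carbonyl compound to a 1,3-dioxin-4-one each time.

The single change between the two reactions is the group on C4: a 3-nitrophenyl group in the 3-nitrophenyl member, an isobutyl group in the isobutyl member. On the left-hand side of each reaction stand two molecules. One is the alpha-oxoketene, in which C4 carries the varied group, a double bond to O8 and a single bond to C3, while C3 bears one hydrogen and a double bond to C2, and C2 has a double bond to O1. The other, the same in both members, is cyclobutanone, whose ring carbon C5 has a double bond to O7. On the right-hand side of each reaction stands one molecule. It contains a six-membered ring, and one carbon of that ring also belongs to a four-membered ring. The atoms of the new ring run C4, C3, C2, O7, C5, O8, and C5 is the carbon shared by the two rings.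

The right-hand side has two bonds that the left-hand side lacks: O8-C5 forms, and C2-O7 forms. O8-C4 drops to a single bond, C3-C2 drops to a single bond, C5-O7 drops to a single bond, and C4-C3 rises to a double bond. On both sides the changed group stands directly on C4, an atom whose bonds change. In the 3-nitrophenyl member C4 is bonded to a carbon of the benzene ring. The nitro group stands at the meta position of that ring. In the isobutyl member C4 is bonded to the methylene carbon of the isobutyl group.

Reactants and products keep the structures optimised at B3LYP-D3(BJ)/def2-SVP, at whichever level their energy is computed; either member's reaction energy is a difference between the separate, relaxed molecules of the two sides: right-hand side less left-hand side; what is compared throughout is the electronic reaction energy in the gas phase; which member has the lower, that is the more negative, reaction energy is said only for differences above 1.0 kcal/mol.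

The 3-nitrophenyl member's reaction energy at B3LYP-D3(BJ)/def2-SVP amounts to -30.1 kcal/mol, the isobutyl member's to -30.9 kcal/mol, 0.8 kcal/mol from each other: no lower member is named.

For the reaction energy at ωB97M-V/def2-TZVP the calculation returns -29.0 kcal/mol for the 3-nitrophenyl member and -30.3 kcal/mol for the isobutyl member; the difference comes to 1.3 kcal/mol, and the lower value belongs to the isobutyl member.

The isobutyl member's reaction energy less the 3-nitrophenyl member's equals the energy of an exchange on paper, in which the isobutyl member's reaction runs forwards and the 3-nitrophenyl member's backwards.

Between B3LYP-D3(BJ)/def2-SVP and ωB97M-V/def2-TZVP the shifts in reaction energy are +1.1 kcal/mol for the 3-nitrophenyl member, +0.6 kcal/mol for the isobutyl member; the difference was -0.8 kcal/mol and becomes -1.3 kcal/mol: a change of 0.5 kcal/mol.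

The count for this class covers 824 pairs built from 468 reactions: 0.6 kcal/mol is the median size of a difference's change, 1.3 kcal/mol that of a reaction energy's shift; in eight pairs out of ten the change is 1.4 kcal/mol or less; a lower member can be named at B3LYP-D3(BJ)/def2-SVP in 551 pairs: at ωB97M-V/def2-TZVP the same member is lower in 472, the other in 1, and the call is too close in 78; this pair was itself counted.

Given a further pair from this class, the difference at B3LYP-D3(BJ)/def2-SVP is kept as the estimate at ωB97M-V/def2-TZVP, with 1.4 kcal/mol either way covering eight cases out of ten; the lower member stays the lower in 472 of 551 pairs that can be ranked; one reaction energy alone shifts by 1.3 kcal/mol in the median, at least double the 0.6 kcal/mol of a difference; whether either level is right in itself, these counts do not say.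

For this pair the rule is off by 0.5 kcal/mol, a miss within the 1.4 kcal/mol that covers eight pairs in ten; and a ranking is possible at ωB97M-V/def2-TZVP (the isobutyl member lower) but not at B3LYP-D3(BJ)/def2-SVP.

How often such an estimate holds was counted on some computed cases of the class; for further cases it may hold less often.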